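`COC(OC)[C:5]#[N+:7][CH-:2]/[CH:3]=[CH:1]\[CH3:8]`

One bond has to be made, H8-C5, and one has to be broken, H8-C8, in the reaction `COC(OC)[C:5]#[N+:7][CH-:2]/[CH:3]=[CH:1]\[CH3:8]>>COC(OC)/[CH:5]=[N:7]/[CH:2]=[CH:3]\[CH:1]=[CH2:8]`. As drawn, from left to right, this step is a [1,6] shift of hydrogen from a methyl group, cis to the dipole on the far carbon of the vinyl group, to the nitrile carbon of a C-vinyl nitrile ylide, giving a 2-azatriene. The reactant carries formal charges on two neighbouring atoms: N7 is positive, and C2, which bears one hydrogen, is negative. N7 is joined to C5 by a triple bond, and C5 bears a dimethoxymethyl group and no hydrogen. From C2 the chain runs to C3, which is joined by a double bond to C1. C3 and C1 each bear one hydrogen. C1 also bears the methyl carbon C8, and H8 is one of the three hydrogens on C8. In the product, C5 bears the former H8 beside the dimethoxymethyl group and is joined to N7 by a double bond, and the molecule carries no formal charges. C8 is now a methylene end with two hydrogens. C8-C1 rises to a double bond, C3-C2 rises to a double bond, and C1-C3 drops to a single bond. The two barriers told here count from the reactant at its lowest located minimum; in this class one molecule passes through the saddle point; all at B3LYP-D3(BJ)/def2-SVP in the gas phase, the geometries and harmonic frequencies too. At absolute zero the vibrations still hold energy, the zero-point energy; its change up to the saddle point corrects the electronic barrier. This step shows 13.7 kcal/mol as electronic barrier and 11.3 kcal/mol with zero-point energy, hence a correction of -2.4 kcal/mol. The median of the corrections over 166 counted steps of this class is -2.2 kcal/mol; between -2.5 kcal/mol and -2.0 kcal/mol lie four of five; the step told here lies inside that range. The class's lesson for a further step: electronic barrier less 2.2 kcal/mol for the barrier with zero-point energy; a margin of 0.3 kcal/mol covered at least four in five counted steps. Here: 13.7 kcal/mol less 2.2 kcal/mol leaves 11.5 kcal/mol, against 11.3 kcal/mol computed: 0.2 kcal/mol apart, inside the margin.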